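Notes to self, one step only: `[C@@H]12[C@@H]([C@@H]1NC(c1nc(n3ccccc13)C(C)C)=O)C[N:9](C2)CC(C)(O)C.[Br:2][CH2:6]c1ccc(cc1)F>>CC(C)c1nc(C(=O)N[C@@H]2[C@@H]3C[N@@+:9](CC(C)(C)O)([CH2:6]c4ccc(F)cc4)C[C@@H]32)c2ccccn12.[Br-:2]`.

In the substrate, N9 carries three carbons: two ring methylene groups and the methylene of an arm that carries a tertiary alcohol. N9 has no hydrogen on it. In the fluorobenzyl bromide, C6 is a benzylic methylene with Br2 and the fluorophenyl ring on it. On the right, N9 bears four carbons and a formal positive charge, and Br2 stands alone as bromide.

The drawing shows a substitution of halide by a tertiary amine.

So N9-C6 forms and C6-Br2 breaks, and both bonds share C6. The amide nitrogen is a separate site and appears on neither list of changing bonds. What is open: how long are these two bonds at the transition state, how far has each changed, which partner gives up charge, and how high does the barrier lie?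

A note for the next few lines: bond orders (Wiberg) and charges are those of GFN2-xTB.

The two bonds in question come out with lengths of 2.02 Å for N9-C6 and 2.56 Å for C6-Br2 in the transition structure. For comparison, the calculation finds C6-Br2 of length 1.96 Å at the start of the path and N9-C6 at 1.52 Å in the path's last minimum. Which of the two has changed further? The saddle point carries an N9-C6 bond order of 0.34 at the saddle and a C6-Br2 bond order of 0.45. How close to a line do the three reacting atoms sit? The optimised structure shows N9-C6-Br2 at 158° in the transition state. And which partner gives electrons? Here the substrate has given up charge at the saddle point, and the fluorobenzyl bromide has taken up charge at the saddle point.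

Now the height.

Behind both geometries and energies stands OrbMol v2, which is a neural network potential.

For the count, gas-phase electronic energy is meant, measured from the complex of both partners, if nothing else is said. The computation yields a barrier of 26.0 kcal/mol for this step. The path began from a single initial conformer. The potential approximates ωB97M-V/def2-TZVPD.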